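The carbon end of the nitrile sulfide `O=Cc1ccc([C:7]#[N+:6][S-:3])cc1`, C7, carries an aryl ring, and that ring bears a formyl group para to C7. C7 is triply bonded to N6, and N6 is bonded to S3, so the chain of three atoms ends in a sulfur with a formal negative charge, next to a nitrogen with a formal positive charge. The partner is the alkene `CO[CH:8]=[CH2:9]`: C8 bears a methoxy group and one hydrogen, and C9 is a methylene end with two hydrogens. The two partners join to `CO[C@H:8]1[C:7](c2ccc(C=O)cc2)=[N:6][S:3][CH2:9]1`. This product is a five-membered ring of three carbons, one nitrogen and one sulfur. Going round it from S3, one meets N6, C7, C8 and C9, and C9 closes back onto S3. Three ring atoms come from the nitrile sulfide and two from the alkene, so the step is a cycloaddition of the chain across the alkene. Two new bonds form, C7-C8 and S3-C9. In the same step, C8-C9 drops to a single bond and C7-N6 drops to a double bond. The nitrogen-sulfur link is a single bond on both sides as drawn, and the product carries no formal charges. The alkene has two different ends, so the chain can meet it in two orientations. The drawn product has C8, with its methoxy group, bonded to C7, and the methylene carbon C9 bonded to S3. C8 is then bonded to hydrogen, oxygen, C7 and C9, four different groups, and it stands as a stereocentre. C7 keeps the aryl ring. The formyl group and the methoxy group pass through unchanged, and neither takes part in any bond that changes. What remains is the height of the barrier on the way to this ring.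

No structure was relaxed in a solvent: each number there rests on single points at the gas-phase geometries and is set against the gas phase; energies are electronic, at B3LYP-D3(BJ)/def2-SVP, the barrier counted from the complex of the two partners; 0.5 kcal/mol or less counts as about the same. The calculation gives the step a barrier of 16.2 kcal/mol in the gas phase. For acetonitrile, the conductor-like model raises the barrier by 1.0 kcal/mol; SMD raises it by 1.1 kcal/mol. For toluene, the conductor-like model raises the barrier by 0.5 kcal/mol; SMD raises it by 0.7 kcal/mol: the first counts as about the same as in the gas phase. Acetonitrile and toluene leave the barrier about where the other does, 0.5 kcal/mol apart, both in the conductor-like model. The charges are IAO charges. The labelled atoms are, as drawn, S3 and N6 of the nitrile sulfide, C7 with its aryl ring, and the alkene carbons C8 and C9; at them C7-C8 and S3-C9 form, C7-N6 drops to a double bond and C8-C9 drops to a single bond. At the transition state the labelled atoms bear about as much charge, signs aside, as at the reactant end of the path. In every 100 steps computed alike whose labelled atoms bear about as much charge, signs aside, at the transition state, acetonitrile in the conductor-like model lowers the barrier in 46, raises it in 18 and leaves it about the same in 36: this step belongs to the 18 with the higher barrier; in SMD acetonitrile raises this step's barrier.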